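Start with what the drawing shows. The reactant `C[O:1][C:5](=[O:4])[CH2:7][NH:3][CH3:9]` is a methyl ester whose carbonyl carbon C5 carries the methoxy oxygen O1, the carbonyl oxygen O4 and the methylene carbon C7. C7 is bonded to the amine nitrogen N3, and N3 also bears a methyl group, C9, one of whose hydrogens is H9. The products are three fragments: `CO`, `[C-]#[O+]` and `[CH2+:7][NH:3][CH2-:9]`, the last drawn with a negative charge on C9 and a positive charge on C7.

Four bonds have to change to get there. O1-H9 forms. C9-H9 breaks. C5-O1 breaks, which frees the methoxy group. C7-C5 breaks, which frees the carbonyl carbon with its oxygen. Counting round H9, C9, N3, C7, C5 and O1 gives a ring of six atoms at the transition state.

What would one expect from the structures alone? The forecaster reasoned that the methoxy group should be a poor leaving group until O1 has taken up the hydrogen. It therefore expected O1-H9 to change before C5-O1. The forecaster judged the products to be very high in energy, so that the transition state should be late. It also expected the lag between the hydrogen shift and the two cleavages at carbon to split the path into two stages. The forecaster argued that three bonds breaking would be offset only by one new bond to oxygen and by the conjugation of the charged fragment, mistakenly leaving out the rise of C5-O4 to a triple bond in carbon monoxide, and it guessed the barrier on that count.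

Now walk along the path. Two conventions are needed for that: unless something else is named, an energy here is an electronic energy at B3LYP-D3(BJ)/def2-SVP in the gas phase, and a barrier is counted from the minimum at the reactant end of the path, and by bond order is meant the Wiberg bond order in the IAO basis.

The place to look near the reactant end is the gap between O1 and H9, set against the two bonds at C5. The calculation gives this starting position: at 1% of the stretch of the path in which the bonds change the electronic energy at B3LYP-D3(BJ)/def2-SVP in the gas phase is 23.5 kcal/mol above the minimum at the reactant end of the path, with O1-H9 at 2.09 Å (bond order 0.01), C9-H9 at 1.10 Å (0.93), C5-O1 at 1.37 Å (1.04), C7-C5 at 1.78 Å (0.82).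

From here the question is which of the four bonds moves when. For the hydrogen, the calculation finds that along the path O1-H9 and C9-H9 change together. For the carbon-carbon bond against the hydrogen shift, along the path C7-C5 changes before C9-H9. On the sequence at O1, the blind forecast that O1-H9 would change before C5-O1 along the path does not hold: along the path C5-O1 changes before O1-H9.

Where is the top of the hill? By the calculation, the transition state comes at 70% of the stretch of the path in which the bonds change. On its position, the blind forecast that the transition state would be late holds: judged by how far the bond changes have come, the transition state is late. On the form of the path as a whole, the forecast that the path would run in two stages does not hold: the path runs in one stage.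

How high is it? The path's own level gives a barrier of 82.8 kcal/mol in electronic energy above the minimum at the reactant end of the path at B3LYP-D3(BJ)/def2-SVP in the gas phase. A single-point energy on the same geometry gives a barrier of 87.2 kcal/mol in electronic energy above the minimum at the reactant end of the path at ωB97M-V/def2-TZVP//B3LYP-D3(BJ)/def2-SVP in the gas phase. On the height, the blind forecast of 78.0 kcal/mol for the barrier in electronic energy above the minimum at the reactant end of the path at B3LYP-D3(BJ)/def2-SVP in the gas phase came out 4.8 kcal/mol too low.

What remains is to see where the atoms stand at the product end, with the hydrogen on its new partner and the three fragments moving apart. There the calculation finds that at 99% of the stretch of the path in which the bonds change the electronic energy at B3LYP-D3(BJ)/def2-SVP in the gas phase is 71.3 kcal/mol above the minimum at the reactant end of the path, with O1-H9 at 1.00 Å (bond order 0.74), C9-H9 at 1.82 Å (0.13), C5-O1 at 2.41 Å (0.11), C7-C5 at 2.83 Å (0.04).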